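A: Seeing only `N[O:8]/[CH:1]=[C:7](/O)[CH:5]=O`, the forecaster thought of a four-centre exchange of sigma bonds. O8 leaves C1 and ends on the formyl carbon C5, while C5 leaves C7. The fragments are `O[C:7]#[CH:1]` and `N[O:8][CH:5]=O`.

B: What did it make of that ring for the climb?

A: The forecaster reasoned that a four-centre arrangement would have poor orbital overlap, since O8 would have to slide across the carbon pair while the pi system is rebuilt. It therefore expected a large barrier. The forecaster judged that the substituents would ease this only in part. It pictured the hydroxyl group on C7 pushing electron density toward the growing multiple bond, and it thought O8 should be a reasonable nucleophile toward C5.

B: And where on the path did it put the saddle point?

A: The forecaster argued that making an alkyne out of a conjugated system should cost energy overall. It concluded that the transition state would lie toward the products, with both breaking bonds expected to be strongly stretched.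

B: Then geometry comes next. The drawn structures say that C1-O8 breaks, C7-C5 breaks and C5-O8 forms, and the reacting atoms make a ring of four at the saddle point. What is the carbon-carbon bond doing there?

A: It starts with C7-C5 measuring 1.46 Å at the reactant end of the path, and the optimised saddle point has C7-C5 measuring 1.68 Å at the transition state. On that distance, the forecast of 1.95 Å for C7-C5 is 0.27 Å longer than the calculated value.

B: And the bond from C1 to the aminooxy oxygen?

A: The reactant minimum shows C1-O8 measuring 1.36 Å at the reactant end of the path. At the top of the path the structure has C1-O8 measuring 2.05 Å at the transition state. The forecast of 1.95 Å for C1-O8 is 0.10 Å shorter than the calculated value and counts as a hit.

B: The new bond had no length attached to it by the forecaster, but I would like to see it.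

A: The calculation finds C5-O8 measuring 1.56 Å, on the way to C5-O8 measuring 1.34 Å at the product end of the path.

B: How high is all this?

A: A convention is needed for that: barriers are counted from the minimum at the reactant end of the path; unless something else is named they are given in electronic energy, in the gas phase, at B3LYP-D3(BJ)/def2-SVP. The fragmentation comes out with an 83.6 kcal/mol barrier in electronic energy above the minimum at the reactant end of the path at B3LYP-D3(BJ)/def2-SVP in the gas phase. As for the height, the blind forecast of 58.0 kcal/mol for the barrier in electronic energy above the minimum at the reactant end of the path at B3LYP-D3(BJ)/def2-SVP in the gas phase lies 25.6 kcal/mol under the calculated value.

B: What separates the two ends of the path?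

A: The computed profile has a reaction energy of 28.9 kcal/mol in electronic energy between the minima at the two ends of the path at B3LYP-D3(BJ)/def2-SVP in the gas phase.

B: Lengths alone do not tell how far each bond has changed. What do the bond orders say?

A: A word on definitions: charges are IAO charges and bond orders are Wiberg bond orders in the IAO basis. For the bond that forms, C5-O8 has covered 61% of the way to its product bond order at the transition state. For the two that break, C7-C5 has covered 41% of the way to its product bond order, and C1-O8 has covered 71% of the way to its product bond order.

B: And the three as a set?

A: On average the three forming and breaking bonds stand at 58% of their change in bond order. The saddle point also carries a synchronicity of 0.86 at the transition state, and the path runs in one stage.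

B: That leaves the place of the saddle point on the path.

A: The blind forecast that the transition state would be late does not hold: the saddle point is central.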